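In `CC/[CH:7]=[N+:4](/C)[O-:9]`, C7 carries an ethyl group and one hydrogen, N4 next to it carries a methyl group and the formal positive charge, and O9 on N4 carries the formal negative charge. In `C[C:6](CC#N)=[CH2:3]`, C3 is a bare methylene end with two hydrogens, while C6 carries a methyl group, a cyanomethyl arm and no hydrogen. The drawn product is `CC[C@@H:7]1[N:4](C)[O:9][C@@:6](C)(CC#N)[CH2:3]1`, a ring of five atoms. Walking round it, the ring runs from C7 to N4, O9, C6 and C3 and back to C7. The ethyl group stays on C7, the methyl group stays on N4, and C6 keeps both its methyl group and its cyanomethyl arm, with the cyano group untouched in the drawing. As somebody planning this step, I read the connections off directly: the bare end C3 ends up on the ethyl-bearing carbon C7, and the substituted carbon C6 ends up on the oxygen O9. Two bonds form, C7-C3 and O9-C6. C7-N4 drops to a single bond, and C3-C6 drops to a single bond as well. Both C7 and C6 are stereocentres in the drawn product.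

The step drawn here, read from left to right, is a 1,3-dipolar cycloaddition of a nitrone to an alkene.

For planning, the first thing to learn is what this step costs in energy. Unless the sentence names something else, read every energy as electronic energy at B3LYP-D3(BJ)/def2-SVP in the gas phase and every barrier as measured from the complex of the two partners. By bond order is meant the Wiberg bond order in the IAO basis.

Look at the pairs that have to meet, C7 with C3 and O9 with C6. 27% of the way along the stretch of the path in which the bonds change, the electronic energy at B3LYP-D3(BJ)/def2-SVP in the gas phase lies 14.0 kcal/mol above the complex of the two partners; C7-C3 measures 2.42 Å (bond order 0.16), O9-C6 measures 2.36 Å (0.13).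

Where does the transition state lie? 48% of the stretch of the path in which the bonds change lies before the transition state.

How high is that point? The calculation gives an 18.3 kcal/mol barrier above the complex of the two partners, in electronic energy at B3LYP-D3(BJ)/def2-SVP in the gas phase. Beside it stands a 21.8 kcal/mol barrier above the complex of the two partners, in electronic energy at ωB97M-V/def2-TZVP//B3LYP-D3(BJ)/def2-SVP in the gas phase.

Is the transition state early or late? Early or late is judged here by the bond orders: on average the two forming bonds have come 39% of their way at the transition state (early under 40%, late over 60%), which makes it early; the place on the way, in per cent of the stretch, is a second measure.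

The five atoms C7, N4, O9, C6 and C3 form the ring at the transition state, in the exo shape, with the methyl group on C6 as the reference group. Along the path the bonds change in one stage.

The atoms to watch are again C7, C3, O9 and C6. 96% of the way along the stretch of the path in which the bonds change, the electronic energy at B3LYP-D3(BJ)/def2-SVP in the gas phase lies 10.1 kcal/mol below the complex of the two partners; C7-C3 measures 1.60 Å (bond order 0.95), O9-C6 measures 1.61 Å (0.83).

At 96% of that stretch the path is not yet at its end: the energy there lies 8.3 kcal/mol above the minimum at the product end of the path. Across the whole step the calculation finds a reaction energy of -18.4 kcal/mol between the minima at the two ends of the path, in electronic energy at B3LYP-D3(BJ)/def2-SVP in the gas phase.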